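On the azide side, `Fc1ccc([N:8]=[N+:9]=[N-:5])cc1`, N8 carries the para-fluorophenyl ring, N9 stands in the middle of the chain of three nitrogens with a formal positive charge, and N5 is the terminal nitrogen with a formal negative charge. On the alkyne side, `CC(=O)OCC[C:1]#[CH:2]`, C2 is the terminal carbon and bears a hydrogen, while C1 bears a two-carbon chain that ends in the oxygen of an acetate ester. The fluorine sits at the ring position opposite the carbon bonded to N8, and the ester oxygen stands two carbons away from C1. Neither the fluorine nor the ester group is bonded to a reacting atom.

As drawn, the change reads `Fc1ccc([N:8]=[N+:9]=[N-:5])cc1.CC(=O)OCC[C:1]#[CH:2]>>CC(=O)OCC[c:1]1[n:5][n:9][n:8](-c2ccc(F)cc2)[cH:2]1`. Two bonds form: N8-C2 and N5-C1 are the new bonds, and they join the two ends of the azide chain to the two carbons of the triple bond. Reading the labels round the new ring gives C1, N5, N9, N8, C2 and back to C1, so N8 and N5 each end up bonded to a carbon. The step drawn here, read from left to right, is a 1,3-dipolar cycloaddition of an azide to an alkyne.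

What the drawing leaves open is where the transition state lies on the path, and in what order the two new bonds change. For the account of the path, what follows is electronic energy at B3LYP-D3(BJ)/def2-SVP in the gas phase, with each barrier counted from the complex of the two partners, wherever nothing else is named. Likewise, the bond orders are of Wiberg's kind, in the IAO basis and the charges are IAO charges.

Where does the transition state lie? 30% of the stretch of the path in which the bonds change lies before the transition state. The bonds to read at that point are N8-C2 and N5-C1. 30% of the way along the stretch of the path in which the bonds change, the electronic energy at B3LYP-D3(BJ)/def2-SVP in the gas phase lies 21.1 kcal/mol above the complex of the two partners; N8-C2 measures 2.16 Å (bond order 0.29), N5-C1 measures 2.17 Å (0.30). How far have the bond changes come at this saddle point? Judged by how far the bond changes have come at the transition state, 23% on average (under 40% early, over 60% late), the transition state is early; the per cent of the stretch says where it lies on the way, which is another measure. For the climb to it, the calculation arrives at a 21.1 kcal/mol barrier above the complex of the two partners, in electronic energy at B3LYP-D3(BJ)/def2-SVP in the gas phase. Beside it stands a 24.6 kcal/mol barrier above the complex of the two partners, in electronic energy at ωB97M-V/def2-TZVP//B3LYP-D3(BJ)/def2-SVP in the gas phase.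

Do N8-C2 and N5-C1 change together or one after the other? Along the path N8-C2 and N5-C1 change together. Which of the two has come further at the transition state? N8-C2 and N5-C1 are about equally far along at the transition state. And where along the stretch does each new bond reach the middle of its change? N8-C2 has made half of its change by 53% of the stretch of the path in which the bonds change, and N5-C1 has made half of its change by 54% of that stretch.

The same four atoms, N8, C2, N5 and C1, carry the next look at the path. 74% of the way along the stretch of the path in which the bonds change, the electronic energy at B3LYP-D3(BJ)/def2-SVP in the gas phase lies 16.8 kcal/mol below the complex of the two partners; N8-C2 measures 1.69 Å (bond order 0.90), N5-C1 measures 1.64 Å (0.95). At 74% of that stretch the path is not yet at its end: the energy there lies 45.2 kcal/mol above the minimum at the product end of the path. The step has a reaction energy of -62.0 kcal/mol between the minima at the two ends of the path, in electronic energy at B3LYP-D3(BJ)/def2-SVP in the gas phase.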